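`C[N:2]([SiH3:9])[C:1](OC1CCC1)=[O:5]`

A: Si9-O5 forms and Si9-N2 breaks in `C[N:2]([SiH3:9])[C:1](OC1CCC1)=[O:5]>>C/[N:2]=[C:1](\OC1CCC1)[O:5][SiH3:9]`.

B: What stands around those two bonds on the left?

A: N2 carries a methyl group, the silyl group with Si9, and C1. C1 is the carbonyl carbon of a carbamate: it has a double bond to O5, a single bond to N2 and a single bond to a second oxygen, and that oxygen bears a cyclobutyl ring.

B: And on the right?

A: Si9 is bonded to O5, and N2 has lost it. N2-C1 rises to a double bond and C1-O5 drops to a single bond.

B: So one bond forms, one breaks and two change order. Where does the silyl group travel?

A: N2 and O5 are both bonded to C1, so Si9 passes between two neighbours of the same carbon.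

B: Does C1 change its neighbours?

A: No. It is bonded to N2, O5 and the ring-bearing oxygen on both sides. What differs at C1 is which of its bonds is the double one: the bond to O5 on the left, the bond to N2 on the right.

B: What of the rest of the molecule?

A: The methyl group stays on N2 and the three hydrogens stay on Si9. The cyclobutyl ring has four carbons, and none of its bonds changes as drawn.

B: Then silicon trades nitrogen for oxygen as its partner, and C1 trades its double bond to oxygen for one to nitrogen. How high is the barrier on the way from the left structure to the right one?

A: Energies are electronic, at B3LYP-D3(BJ)/def2-SVP; the barrier is counted from the minimum at the reactant end of the path; each number in a solvent rests on single points at the gas-phase geometries and is set against the gas phase; 0.5 kcal/mol or less counts as about the same. In the calculation, the transfer of Si9 from N2 to O5 has a barrier of 19.4 kcal/mol in the gas phase.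

B: The conductor-like model raises the barrier by 0.3 kcal/mol in acetonitrile and raises it by 0.1 kcal/mol in toluene: both count as about the same as in the gas phase.

A: SMD lowers the barrier by 0.2 kcal/mol in acetonitrile and lowers it by 0.1 kcal/mol in toluene: both count as about the same as in the gas phase.

B: Which of the two continuum models is used, the conductor-like one or SMD, moves the barrier by no more than 0.5 kcal/mol for either solvent.

A: Charges are IAO charges. The labelled atoms are the silicon Si9, the nitrogen N2, the carbon C1 and the oxygen O5, and at them Si9-O5 forms, Si9-N2 breaks, N2-C1 rises to a double bond and C1-O5 drops to a single bond.

B: Signs aside, the labelled atoms bear about as much charge at the transition state as at the reactant end of the path. In every 100 steps computed alike whose labelled atoms bear about as much charge, signs aside, at the transition state, acetonitrile in the conductor-like model lowers the barrier in 48, raises it in 17 and leaves it about the same in 35: this step belongs to the 35 with about the same barrier; in SMD acetonitrile leaves this step's barrier about the same.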